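`COC(=O)C[C@:7]12O[C@H:2]([CH:6]=[CH:4]1)[C:1](C(F)(F)F)=[C:3]2C(F)(F)F`

Which bonds have to be made and broken here? C7-C3 and C2-C1 have to break, as you can read from the reaction: `COC(=O)C[C@:7]12O[C@H:2]([CH:6]=[CH:4]1)[C:1](C(F)(F)F)=[C:3]2C(F)(F)F>>COC(=O)C[c:7]1o[cH:2][cH:6][cH:4]1.FC(F)(F)[C:1]#[C:3]C(F)(F)F`. As drawn, from left to right, this step is a retro-Diels-Alder loss of an alkyne from a 7-oxanorbornadiene to a furan. And what has to be made? Between atoms that start out unbonded, nothing: every other change is a change of order along a bond already drawn.

What does the reactant look like? Start at C7 and C2, the two bridgehead carbons. A single oxygen atom joins them, and so do two carbon bridges of two atoms each. One bridge is C6 and C4, joined by a double bond, each with a hydrogen. The other is C1 and C3, also joined by a double bond, and each of these carbons bears a trifluoromethyl group. What sits at the bridgeheads? C2 bears a hydrogen. C7 bears a methylene group, and that methylene carries a methyl ester group. Now count the rings: the six carbons C1, C3, C7, C4, C6 and C2 make a six-membered ring, and the oxygen spans it between C7 and C2, giving two five-membered rings.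

Which atoms leave? C1 and C3 leave as one molecule, the alkyne, once C7-C3 breaks at one end of their bridge and C2-C1 breaks at the other. Their double bond becomes a triple bond, and each carbon keeps its trifluoromethyl group. What stays behind? The five-membered ring of the oxygen, C7, C4, C6 and C2, now a furan. In it, C4-C6 drops to a single bond, while C7-C4 and C6-C2 each rise to a double bond. C7 keeps its side chain with the ester group, and C2 keeps its hydrogen.

Geometries from B3LYP-D3(BJ)/def2-SVP; on them electronic energies in the gas phase, barriers from the reactant at its lowest located minimum. +0.8 kcal/mol: by so much this step's barrier moves from B3LYP/def2-SVP, 31.7 kcal/mol, to B3LYP-D3(BJ)/def2-SVP, 32.5 kcal/mol. For that change the class's median is 0.0 kcal/mol over 193 steps computed alike; eight of ten lie between -0.5 kcal/mol and +0.7 kcal/mol; this step lies over the upper end of that span. A small median move, 0.0 kcal/mol: what counts on a next step of this class computed alike is the allowance, 0.7 kcal/mol around the barrier at B3LYP/def2-SVP with the median added: it held in eight of ten or more of these steps. This step's own sum, 31.7 kcal/mol, misses its barrier at B3LYP-D3(BJ)/def2-SVP by 0.8 kcal/mol: more than the allowance; with nothing added the two barriers lie 0.8 kcal/mol apart; this step is itself among the 193 steps counted.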